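The 2-furyl member, then the ethyl member: `Cl/[CH:9]=[CH:3]/[CH:4]=[CH2:7].O=C/[CH:1]=[CH:5]/c1ccco1>>O=C[C@@H:1]1[CH2:7][CH:4]=[CH:3][C@H:9](Cl)[C@H:5]1c1ccco1` and `Cl/[CH:9]=[CH:3]/[CH:4]=[CH2:7].CC/[CH:5]=[CH:1]/C=O>>CC[C@H:5]1[C@H:9](Cl)[CH:3]=[CH:4][CH2:7][C@@H:1]1C=O`

The pair shown is made of two reactions of a single class: from left to right as drawn, a Diels-Alder reaction each time.

Same in both: the left-hand side holds one chlorobutadiene, chlorine on C9, with C9 and C3 joined by a double bond, C4 and C7 by another, and C7 as the methylene end. Its partner each time is an alkene, C1-C5, with a formyl group on C1. The right-hand side each time is a single molecule, a six-membered carbon ring running C1, C7, C4, C3, C9, C5. That ring has two bonds the left-hand side lacks: C7-C1 forms and C9-C5 forms. Three double bonds are gone: C3-C9, C7-C4 and C1-C5 each drops to a single bond, and C4-C3 rises to a double bond. No pair of atoms bonded on the left-hand side comes apart on the right-hand side.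

The one changed group sits on C5. In the 2-furyl member it is a furan ring, attached through the carbon next to its oxygen; in the ethyl member it is a two-carbon chain, attached through its methylene carbon. On the left-hand side, that group stands on an alkene carbon. On the right-hand side, it stands on that same atom, now a ring carbon bonded to C9 and C1. Either way, it sits directly on an atom whose bonds change.

One definition serves both members: right-hand side less left-hand side, taken between the separate, relaxed molecules of the two sides; the four numbers rest on the structures optimised at B3LYP-D3(BJ)/def2-SVP; only the level changes; the reaction energies stay electronic and in the gas phase; a difference of 1.0 kcal/mol or less is too close to call; above that, the lower reaction energy is the more negative or less positive one.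

The 2-furyl member has a reaction energy of -37.2 kcal/mol at M06-2X/def2-TZVP, the ethyl member one of -40.4 kcal/mol; the ethyl member's reaction energy is the lower of the two, by 3.2 kcal/mol.

Taken at ωB97M-V/def2-TZVP, the reaction energy is -40.9 kcal/mol in the 2-furyl member's case and -43.1 kcal/mol in the ethyl member's; the difference comes to 2.2 kcal/mol, and the lower value belongs to the ethyl member.

Run the ethyl member's reaction forwards and the 2-furyl member's backwards, on paper: the energy of that exchange is the ethyl member's reaction energy less the 2-furyl member's.

Between M06-2X/def2-TZVP and ωB97M-V/def2-TZVP the shifts in reaction energy are -3.7 kcal/mol for the 2-furyl member, -2.7 kcal/mol for the ethyl member; the difference between the two changes by 1.0 kcal/mol, from -3.2 kcal/mol to -2.2 kcal/mol.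

Within the class (3,579 counted pairs from 3,823 reactions), a reaction energy shifts by 2.6 kcal/mol in the median, a difference by 0.2 kcal/mol (sizes only); eight in ten differences change by 0.4 kcal/mol at most; a lower member is named at M06-2X/def2-TZVP in 2,149 pairs; at ωB97M-V/def2-TZVP that member stays lower in 2,058, gives way in none, and the call is too close in 91; that count includes this pair.

If a further pair from the class is to be judged, no correction is applied: the difference at M06-2X/def2-TZVP is taken over at ωB97M-V/def2-TZVP, and eight times out of ten that misses by 0.4 kcal/mol or less; the ranking is kept in 2,058 of 2,149 ranked pairs; the 0.2 kcal/mol of a difference compares with 2.6 kcal/mol for a reaction energy on its own: at least double; the accuracy of either level is not what these counts test.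

Held against that rule, this pair's difference changes by 1.0 kcal/mol, outside the rule's 0.4 kcal/mol; at M06-2X/def2-TZVP as at ωB97M-V/def2-TZVP, the lower reaction energy belongs to the ethyl member.

How often such an estimate holds was counted on some computed cases of the class; for further cases it may hold less often.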